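Start with the groups around the reacting atoms in the reaction as drawn: `COC(=O)c1ccc(/[CH:5]=[CH:3]/[CH2:2][SiH3:1])cc1>>COC(=O)c1ccc([C@H:5]([CH:3]=[CH2:2])[SiH3:1])cc1`. As drawn, from left to right, this step is a 1,3-silyl shift of an allylsilane. What do you find on the left? A silyl group, Si1, with three hydrogens of its own, hangs on the methylene carbon C2. Next to C2 stands C3, a carbon with one hydrogen, and C3 is joined by a double bond, drawn trans, to C5. And what sits on C5? One hydrogen and a benzene ring, and at the position of that ring opposite C5 you find the methyl ester group. That six-membered ring and its ester group stand on both sides of the arrow, drawn alike. Which bonds change, then? Look at silicon. Si1-C2 breaks, and a new bond Si1-C5 forms. Silicon keeps its three hydrogens and stays bonded to one carbon of the chain. Now look at the carbons between the two ends of that shift. C3-C5 drops to a single bond, and C2-C3 rises to a double bond. What is new on the right? C5 now carries silicon, the benzene ring, its hydrogen and C3: four different groups, so C5 is a stereocentre, and the structure is drawn with one configuration there. C2 has become the methylene end of a vinyl group, with C3 as its inner carbon, and you will find that vinyl group attached to C5. Barriers from the reactant at its lowest located minimum, in electronic energy, in the gas phase, on geometries optimised at B3LYP-D3(BJ)/def2-SVP. From B3LYP-D3(BJ)/def2-SVP to ωB97M-V/def2-TZVP this step's barrier goes from 47.2 kcal/mol to 46.7 kcal/mol: by -0.5 kcal/mol. Among the 34 steps of its class computed alike the median move is -1.7 kcal/mol; between -2.7 kcal/mol and -0.1 kcal/mol lie eight of ten: this step lies inside that span. The barrier at B3LYP-D3(BJ)/def2-SVP with the class's median added came within 1.6 kcal/mol of the barrier at ωB97M-V/def2-TZVP in eight of ten or more of these steps: allow for as much on a next step of the class. For this step too the sum came within the allowance: 45.5 kcal/mol, 1.2 kcal/mol from its barrier at ωB97M-V/def2-TZVP.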